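`C[C:8](=[CH2:9])[CH2:7][B-:1](C)(C)[N+:3](C)=[CH2:6]`

Six atoms make up the ring in which the bonds change: B1, C7, C8, C9, C6 and N3. They stand in this reaction: `C[C:8](=[CH2:9])[CH2:7][B-:1](C)(C)[N+:3](C)=[CH2:6]>>C[C:8]([CH2:9][CH2:6][N:3](C)[B:1](C)C)=[CH2:7]`. The step drawn here, read from left to right, is a transfer of the allyl group from boron to the imine carbon within the adduct of an allylborane with an imine, over a ring of six, giving an aminoborane.

Read the two sides atom by atom. In the reactant, B1 bears a formal negative charge and is bonded to C7, to two methyl groups and to N3. N3 bears a formal positive charge and is doubly bonded to C6. C8 is doubly bonded to C9, a methylene end, and singly bonded to C7. On the right of the arrow, both formal charges are gone. C9-C6 forms and C7-B1 breaks. C8-C7 rises to a double bond, C9-C8 drops to a single bond, and N3-C6 drops to a single bond.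

How high is the saddle point between those two ends? The setting, unless another is named: electronic energy, ωB97M-V/def2-TZVP//B3LYP-D3(BJ)/def2-SVP, the gas phase, with a barrier measured from the reactant at its lowest located minimum. The path computed for this step runs through the boat saddle point. The climb to the saddle point comes out as a 12.9 kcal/mol barrier above the reactant at its lowest located minimum, in electronic energy at ωB97M-V/def2-TZVP//B3LYP-D3(BJ)/def2-SVP in the gas phase.

From which point does that count start? The path has a minimum of its own at the reactant end. Counted from there, the calculation has a 12.9 kcal/mol barrier above the minimum at the reactant end of the path, in electronic energy at ωB97M-V/def2-TZVP//B3LYP-D3(BJ)/def2-SVP in the gas phase.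

What do other levels make of the same structures? Level after level on the same structures (the saddle point and the minima on both sides, from B3LYP-D3(BJ)/def2-SVP), the barrier in electronic energy above the reactant at its lowest located minimum in the gas phase reads 8.7 kcal/mol at B3LYP-D3(BJ)/def2-SVP, 11.7 kcal/mol at M06-2X/6-311+G(d,p), 8.2 kcal/mol at PBE0-D3(BJ)/def2-SVP, 12.8 kcal/mol at ωB97X-D/def2-TZVP and 12.9 kcal/mol at ωB97M-V/def2-TZVP. Set against the level that made the geometries, going from B3LYP-D3(BJ)/def2-SVP to M06-2X/6-311+G(d,p)//B3LYP-D3(BJ)/def2-SVP, in electronic energy in the gas phase, raises the barrier, counted from the reactant at its lowest located minimum, by 3.0 kcal/mol. In the same comparison, going from B3LYP-D3(BJ)/def2-SVP to PBE0-D3(BJ)/def2-SVP//B3LYP-D3(BJ)/def2-SVP, in electronic energy in the gas phase, moves the barrier, counted from the reactant at its lowest located minimum, by 0.5 kcal/mol: the two values count as about the same. Finally, going from B3LYP-D3(BJ)/def2-SVP to ωB97X-D/def2-TZVP//B3LYP-D3(BJ)/def2-SVP, in electronic energy in the gas phase, raises the barrier, counted from the reactant at its lowest located minimum, by 4.1 kcal/mol.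

What does a surrounding continuum do to the count? Four continuum models answer this. For one model, going from the gas phase to a conductor-like polarizable continuum model of acetonitrile at B3LYP-D3(BJ)/def2-SVP, in electronic energy, raises the barrier, counted from the reactant at its lowest located minimum, by 2.1 kcal/mol. For a second, going from the gas phase to the SMD (solvation model based on density) continuum model of acetonitrile at B3LYP-D3(BJ)/def2-SVP, in electronic energy, raises the barrier, counted from the reactant at its lowest located minimum, by 2.0 kcal/mol. For a third, going from the gas phase to a conductor-like polarizable continuum model of toluene at B3LYP-D3(BJ)/def2-SVP, in electronic energy, raises the barrier, counted from the reactant at its lowest located minimum, by 1.1 kcal/mol. For the fourth, going from the gas phase to the SMD (solvation model based on density) continuum model of toluene at B3LYP-D3(BJ)/def2-SVP, in electronic energy, moves the barrier, counted from the reactant at its lowest located minimum, by 0.9 kcal/mol: the two values count as about the same.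

Where does the step lead? The path ends with a reaction energy that comes to -29.1 kcal/mol between the minima at the two ends of the path, in electronic energy at B3LYP-D3(BJ)/def2-SVP in the gas phase. The step closes with a reaction energy that comes to -28.7 kcal/mol between the minima at the two ends of the path, in electronic energy at ωB97M-V/def2-TZVP//B3LYP-D3(BJ)/def2-SVP in the gas phase.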